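Notes on the ring `O=[S@@:8]1[CH2:2][CH:9]=[CH:5][CH2:6][O:3]1` and its fluoro partner `O=[S@@:8]1[CH2:2][C:9](F)=[CH:5][CH2:6][O:3]1`. As drawn, both are six-membered rings: S8 carries the exocyclic oxygen and is bonded to C2 and O3, C2 to C9, C9 doubly to C5, C5 to C6, and C6 to O3. In the step, C2-S8 and C6-O3 break, sulfur dioxide leaves, and the four carbons remain as a diene. C2-C9, C5-C6 and S8-O3 each rise to a double bond, and C9-C5 drops to a single bond.

The one change sits on C9: a hydrogen in the hydrogen member, a fluorine in the fluoro member. C9 is a ring carbon with changing bonds of its own, and it is bonded directly to C2, one end of the breaking C2-S8 bond.

The forecaster reasoned that C2 should take on some negative character as its bond to sulfur loosened. It thought that a fluorine on C9 would withdraw electron density from C9 and through it from C2. The forecaster argued that this pull should stabilise the transition state, so the fluoro member was expected to have the lower barrier. It reasoned that the effect would stay limited by the fluorine's place beside the breaking bond and not on it.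

Barriers are counted from the reactant at its lowest located minimum; unless something else is named they are given in electronic energy, in the gas phase, at ωB97M-V/def2-TZVP//B3LYP-D3(BJ)/def2-SVP. Direction of the effect: the blind forecast that the fluoro member would have the lower barrier holds: the barrier in electronic energy above the reactant at its lowest located minimum at ωB97M-V/def2-TZVP//B3LYP-D3(BJ)/def2-SVP in the gas phase for the hydrogen member, 26.0 kcal/mol, is higher than that for the fluoro member, 23.5 kcal/mol. The blind forecast of 1.5 kcal/mol for the gap by which the fluoro member would lie below the other, both barriers taken in electronic energy above the reactant at its lowest located minimum at ωB97M-V/def2-TZVP//B3LYP-D3(BJ)/def2-SVP in the gas phase, came out 1.0 kcal/mol too small, which counts as a hit. From the hydrogen member to the fluoro member, the barrier in electronic energy above the reactant at its lowest located minimum at ωB97M-V/def2-TZVP//B3LYP-D3(BJ)/def2-SVP in the gas phase of the fluoro member lies 2.5 kcal/mol below that of the hydrogen member.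

Now the two transition states, taken bond by bond. Charges are IAO charges and bond orders are Wiberg bond orders in the IAO basis, at B3LYP-D3(BJ)/def2-SVP. Both are endo, and the reacting atoms form a ring of six. The fluorine stands next to C2, and the bond to ask about is C2-S8. C2-S8 at the transition state of the hydrogen member, 2.30 Å, is longer than that bond at the transition state of the fluoro member, 2.26 Å. Then the other end of the ring, C6 through O3 to S8: the two members are about the same in the C6-O3 distance, the charge on C6, the charge on O3 and the charge on S8, all at the transition state. On the position along the path, the transition state is central in both members.

Now the end of the step, diene and sulfur dioxide apart: the reaction energy in electronic energy between the separate, relaxed molecules of the two sides at ωB97M-V/def2-TZVP//B3LYP-D3(BJ)/def2-SVP in the gas phase for the fluoro member, 7.6 kcal/mol, is lower than that for the hydrogen member, 8.8 kcal/mol. A second pair of barriers belongs in these notes: the barrier in electronic energy above the reactant at its lowest located minimum at B3LYP-D3(BJ)/def2-SVP in the gas phase for the fluoro member, 19.7 kcal/mol, is lower than that for the hydrogen member, 21.5 kcal/mol.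

Back at the transition state, C2 itself carries the charge to note: the charge on C2 at the transition state of the hydrogen member, -0.35 e, is more positive than that at the transition state of the fluoro member, -0.40 e. Does the charge on C2 at the transition state go along with the barrier in this pair? In this pair the lower barrier in electronic energy above the reactant at its lowest located minimum at ωB97M-V/def2-TZVP//B3LYP-D3(BJ)/def2-SVP in the gas phase goes with the more negative charge on C2 at the transition state.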